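Look at the bonds that have to be made and broken in `C[Si](C)(C)[C:4]1=[CH:5][C@@H:9](C)[O:3]1>>C[Si](C)(C)[C:4](/[CH:5]=[CH:9]/C)=[O:3]`. O3-C9 breaks, O3-C4 rises to a double bond, C5-C9 rises to a double bond, and C4-C5 drops to a single bond. Nothing is added and nothing is lost: this is an isomerisation, with the same atoms on both sides of the arrow.

The starting material `C[C@@H:9]1[CH:5]=[C:4]([Si](C)(C)C)[O:3]1` has a four-membered ring with one oxygen and three carbons. O3 is that oxygen, bonded to C4 and C9. C4 carries the trimethylsilyl group and is double-bonded to C5. C5 carries one hydrogen. C9 is the saturated ring carbon, with one hydrogen, one methyl group and a defined configuration.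

Written with curved arrows, the pair of the C4-C5 double bond moves onto C5-C9 and the pair of O3-C9 moves onto O3-C4. With O3-C9 broken the ring is gone, and what remains is an open chain running from the silicon through C4, C5 and C9 to the methyl group. O3 stays on C4 as a carbonyl oxygen, so the silicon ends up directly on a carbonyl carbon, and the product `C/[CH:9]=[CH:5]/[C:4](=[O:3])[Si](C)(C)C` is an acylsilane. C5-C9 is its alkene, drawn trans, with C4 on one end and the methyl group on the other. C9 now carries one hydrogen, the methyl group and a double bond, so its stereocentre is gone.

What does it cost to open this ring? Each number in a solvent rests on single points at the gas-phase geometries, in electronic energy at B3LYP-D3(BJ)/def2-SVP, and is set against the gas phase; the barrier is counted from the minimum at the reactant end of the path; up to 0.5 kcal/mol counts as about the same. The calculation gives the ring opening a barrier of 24.7 kcal/mol in the gas phase. Acetonitrile lowers the barrier by 1.5 kcal/mol in the conductor-like model and lowers it by 1.2 kcal/mol in SMD. Toluene lowers the barrier by 0.8 kcal/mol in the conductor-like model and lowers it by 0.6 kcal/mol in SMD. Of the two solvents in the conductor-like model, acetonitrile gives the lower barrier, by 0.7 kcal/mol. The charges are IAO charges. The labelled atoms are O3, the ring oxygen, C4, the ring carbon bearing the trimethylsilyl group, C5, the ring carbon with one hydrogen, and C9, the ring carbon with the methyl group; at them O3-C9 breaks, O3-C4 rises to a double bond, C5-C9 rises to a double bond and C4-C5 drops to a single bond. At the transition state the labelled atoms bear about as much charge, signs aside, as at the reactant end of the path. In every 100 steps computed alike whose labelled atoms bear about as much charge, signs aside, at the transition state, acetonitrile in the conductor-like model lowers the barrier in 48, raises it in 17 and leaves it about the same in 35: this step belongs to the 48 with the lower barrier; in SMD acetonitrile lowers this step's barrier.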